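`C1COC([C:3](=[O:2])[SiH3:4])O1`

The bonds to be made and broken, Si4-O2 and Si4-C3, are read from `C1COC([C:3](=[O:2])[SiH3:4])O1>>C1COC([C:3][O:2][SiH3:4])O1`. The step drawn here, read from left to right, is a 1,2-shift of silicon from carbon to oxygen in an acylsilane. On the reactant side stands an acylsilane in which C3 is a carbonyl carbon, double-bonded to O2 and single-bonded to Si4. Si4 belongs to a silyl group with three hydrogen atoms. The third substituent on C3 is a five-membered ring holding two oxygen atoms, attached through the ring carbon that lies between them. The product side holds a siloxycarbene, in which Si4 is bonded to O2: Si4-O2 is the new bond, and Si4-C3 is lost. C3-O2 drops to a single bond, and O2 is a two-coordinate oxygen bridging C3 and Si4. C3 as drawn is a carbene carbon: two bonds, no hydrogen atom, no formal charge. Each reaction energy is the difference between the reactant and the product, each at its lowest located minimum: what the product side has, less what the reactant side has; everything here is at B3LYP-D3(BJ)/def2-SVP in the gas phase, the geometries and harmonic frequencies too; throughout this class one molecule becomes another; 298.15 K, every species an ideal gas at 1 atm. A correction of -0.3 kcal/mol leads from this step's reaction energy of 36.3 kcal/mol in electronic energy to 36.0 kcal/mol in free energy. For the 14,077 computed steps of whatever class in which one molecule becomes another, the largest with 26 non-hydrogen atoms, the corrections have their median at 0.0 kcal/mol; -1.7 kcal/mol to +2.8 kcal/mol holds four in five; where no class is known, nothing is added to the electronic reaction energy; keep a margin of 2.8 kcal/mol. In this one class 105 steps are counted: median correction -0.8 kcal/mol, four fifths of them between -1.5 kcal/mol and -0.1 kcal/mol; this step lies inside that range. The finer rule puts the reaction energy in free energy of a further step of the class at its electronic reaction energy less 0.8 kcal/mol, margin 0.7 kcal/mol, that range's farthest reach from its median; such a margin covers the correction alone and says nothing of how accurate either reaction energy is. Worked on this step, the rule by the count of molecules keeps 36.3 kcal/mol; computed: 36.0 kcal/mol; 0.3 kcal/mol apart, inside the count's margin of 2.8 kcal/mol. The class's rule, worked likewise: 36.3 kcal/mol less 0.8 kcal/mol gives 35.5 kcal/mol, 0.5 kcal/mol from the computed 36.0 kcal/mol, inside the class's margin of 0.7 kcal/mol; the nearer estimate is the coarser one. B3LYP-D3(BJ)/def2-SVP puts this step's electronic reaction energy too high: on the same geometries ωB97M-V/def2-TZVP gives +29.3 kcal/mol.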